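The question is which bonds change between which atoms in the step `N#CC[C:7]#[N+:1][S-:6].C[C:2](c1c(F)c(F)c(F)c(F)c1F)=[O:4]>>C[C@:2]1(c2c(F)c(F)c(F)c(F)c2F)[C:7](CC#N)=[N:1][S:6][O:4]1`, how far and which way the barrier of this step is corrected, and what margin belongs on a further step of its class?

In the first molecule, C7 carries a cyanomethyl group and is joined by a triple bond to N1; N1, with the formal positive charge, is bonded to S6, with the formal negative charge. In the second molecule, a ketone, C2 carries a methyl group and a pentafluorophenyl ring and is joined by a double bond to O4.

The step drawn here, read from left to right, is a 1,3-dipolar cycloaddition of a nitrile sulfide to a carbonyl group.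

This way round is one of two ways in which these two partners could add; calculation alone does not settle which way such partners take in an experiment.

Two bonds form. C7-C2 joins the carbon of the nitrile sulfide that bears the cyanomethyl group to the carbonyl carbon of the ketone. S6-O4 joins the sulfur atom to the carbonyl oxygen. C7-N1 drops from a triple to a double bond, and C2-O4 drops to a single bond. Both formal charges are gone as drawn: N1 and S6 are neutral in the product. What is new in `C[C@@:2]1(c2c(F)c(F)c(F)c(F)c2F)[O:4][S:6][N:1]=[C:7]1CC#N` is a five-membered ring of C2, C7, N1, S6 and O4, in which S6 links N1 and O4 by single bonds. C2 now bears four different groups, the methyl group, the pentafluorophenyl ring, O4 and C7, and is drawn as a stereocentre of one configuration. C7 bears the cyanomethyl group, C2 and the double bond to N1.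

In this class two molecules meet at the saddle point; level, geometries and harmonic frequencies: B3LYP-D3(BJ)/def2-SVP; ideal gases, 298.15 K, 1 atm each; barriers count from the separated molecules.

To reach a free energy of activation the electronic barrier is corrected for zero-point energy, for thermal enthalpy and, through minus the temperature times its change, for entropy.

This step shows 10.9 kcal/mol as electronic barrier and 26.6 kcal/mol in free energy, hence a correction of +15.7 kcal/mol.

By itself the entropy term is +15.3 kcal/mol: two molecules that moved freely are one unit at the saddle point, and that motion is now vibration.

The corrections of 52 counted steps of the class have a median of +13.8 kcal/mol; four fifths lie from +12.3 kcal/mol to +15.1 kcal/mol; the step told here lies over that range.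

The rule to carry over: electronic barrier plus 13.8 kcal/mol gives the barrier in free energy, within 1.5 kcal/mol for at least four in five counted steps.

Here: 24.7 kcal/mol by the sum, 26.6 kcal/mol by the calculation: 1.9 kcal/mol apart, outside the margin.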